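`n1c(-c2ccccc2)n(CC)[c:7]([O-:3])n1.Fc1ccc([CH2:1][Br:2])cc1`

The bonds at issue are O3-C1 and C1-Br2 in the reaction `n1c(-c2ccccc2)n(CC)[c:7]([O-:3])n1.Fc1ccc([CH2:1][Br:2])cc1>>c1cc(ccc1F)[CH2:1][O:3][c:7]1n(CC)c(nn1)-c1ccccc1.[Br-:2]`. O3-C1 forms and C1-Br2 breaks. The drawing shows a substitution of halide by an aryloxide.

O3 carries the formal negative charge of the substrate and is bonded to C7, a carbon of a five-membered ring with three nitrogen atoms. C7 has two ring nitrogens as neighbours, one of them bearing an ethyl group, and the phenyl group stands on the other ring carbon. In the fluorobenzyl bromide, C1 is a methylene carbon that joins Br2 to a benzene ring with fluorine opposite C1. In the product, O3 is bonded to both C7 and C1, and Br2 stands alone as bromide.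

What are the lengths of the two changing bonds on either side of the step? On the reactant side the calculation yields C1-Br2 of length 1.98 Å at the reactant end of the path, and on the product side the new bond shows O3-C1 at 1.45 Å at the end of the path. What are these two distances at the transition state? The computed structure has an O3-C1 distance of 2.06 Å and C1-Br2 at 2.49 Å at the saddle point. What angle do O3, C1 and Br2 make at that point? The same structure has O3-C1-Br2 at 166° at the saddle.

How far has each bond changed there? In what comes next, GFN2-xTB provided charges and Wiberg bond orders. The saddle point carries a bond order of 0.28 for O3-C1 at the transition state and a bond order of 0.47 for C1-Br2. What of C7-O3, the bond between the ring and O3? The calculation returns a bond order of 1.32 for C7-O3.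

Which partner gives up electrons, and which receives them? The substrate has given up charge at the transition state, and the fluorobenzyl bromide has taken up charge at the saddle point.

How high is the step? The neural network potential OrbMol v2 supplied both energies and geometries. Throughout, the zero is the two partners' complex, in gas-phase electronic energy, if nothing else is said. For this displacement the computed result is a barrier of 13.9 kcal/mol. The barrier is that of a single starting conformer. The potential was built to copy ωB97M-V with def2-TZVPD.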